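In `c1cc(C2CCCC2)c[c:9]([N+:8]#[C-:7])c1>>c1cc(C2CCCC2)c[c:9]([C:7]#[N:8])c1`, C9-C7 forms. C9-N8 breaks. As drawn, from left to right, this step is a rearrangement of an isocyanide to a nitrile.

The reactant is a disubstituted benzene. All six atoms of its ring are carbon; four of them bear hydrogen and the other two bear the substituents. These two positions stand in a meta relation, with one ring carbon and its hydrogen between them. One substituent is a cyclopentyl group, a saturated ring of five carbon atoms, joined through one of its carbons to the benzene ring by a single bond. The other substituent is the isocyano group, and with the ring carbon that bears it, it holds all the reacting atoms. C9 is that ring carbon: its two ring neighbours each bear hydrogen, and its one further partner is N8. N8 has two neighbours, C9 and C7, and carries a formal positive charge. C7 has one neighbour, N8, to which it is tied by a triple bond; it bears no hydrogen and carries a formal negative charge. The molecule as a whole is neutral, with the two formal charges on adjacent atoms. The equation holds one molecule on each side, and nothing enters or leaves. The benzene ring, its hydrogens and the cyclopentyl group are drawn alike on both sides. In the product, C9 bears C7 through the new bond, C7 bears N8 through the triple bond, N8 has C7 as its one neighbour, and the formal charges are gone: the substituent at C9 is now a cyano group.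

In this class one molecule passes through the saddle point; level, geometries and harmonic frequencies: B3LYP-D3(BJ)/def2-SVP; an ideal gas, 298.15 K, 1 atm; barriers count from the reactant at its lowest located minimum. Added here are the changes in zero-point energy and thermal enthalpy and the entropy term, which is minus the temperature times the change in entropy. A correction of -1.2 kcal/mol leads from 42.1 kcal/mol in electronic energy to 40.9 kcal/mol in free energy. 192 reactions counted for the class: a median correction of -1.5 kcal/mol, four in five between -1.9 kcal/mol and -1.3 kcal/mol; here it lies over that range. Among these reactions a correction of -1.5 kcal/mol brought the electronic barrier to the one in free energy, within a margin of 0.4 kcal/mol, in at least four cases in five. Here: 40.6 kcal/mol with the median correction, 40.9 kcal/mol by the calculation: 0.3 kcal/mol apart, inside the margin; the margin is the longer of that range's two sides from the median, so a reaction beyond the end nearer the median can still lie inside it.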